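In `C[N-:2][N+:8]#[C:1]c1ccc([N+](=O)[O-])cc1` the carbon C1 carries a nitrophenyl ring and is drawn with a triple bond to the positively charged N8, which in turn is bonded to the negatively charged N2, an atom that also bears a methyl group. The second molecule, `[CH:4]#[CH:7]`, consists of C4 and C7, each with one hydrogen, joined by a triple bond. In the product `C[n:2]1[cH:7][cH:4][c:1](-c2ccc([N+](=O)[O-])cc2)[n:8]1` these five atoms make up a five-membered ring, so two new bonds are required: C1-C4 forms and N2-C7 forms, in the same step. The nitrophenyl ring stays on C1 and the methyl group stays on N2, and neither group takes part in the change of bonding. The whole step, with its labels, is `C[N-:2][N+:8]#[C:1]c1ccc([N+](=O)[O-])cc1.[CH:4]#[CH:7]>>C[n:2]1[n:8][c:1](-c2ccc([N+](=O)[O-])cc2)[cH:4][cH:7]1`. The saddle point and the minima on both sides of it were optimised at B3LYP-D3(BJ)/def2-SVP, and every other level enters as a single-point energy on those structures. How high is the barrier of this ring closure, and how does the number depend on the level that is named with it? As a convention, what follows is electronic energy at B3LYP-D3(BJ)/def2-SVP in the gas phase wherever nothing else is named, with each barrier counted from the separated molecules. The shifts are taken one level at a time, beginning with the change of basis set. Set against B3LYP-D3(BJ)/def2-SVP, B3LYP-D3(BJ)/6-31G(d)//B3LYP-D3(BJ)/def2-SVP lowers the barrier, counted from the separated molecules, by 1.5 kcal/mol, both in electronic energy in the gas phase. Next comes a level with the same basis set as the geometry: set against B3LYP-D3(BJ)/def2-SVP, PBE0-D3(BJ)/def2-SVP//B3LYP-D3(BJ)/def2-SVP moves the barrier, counted from the separated molecules, by 0.2 kcal/mol, which counts as about the same, both in electronic energy in the gas phase. For the third level, set against B3LYP-D3(BJ)/def2-SVP, ωB97X-D/def2-SVP//B3LYP-D3(BJ)/def2-SVP raises the barrier, counted from the separated molecules, by 2.1 kcal/mol, both in electronic energy in the gas phase. For the fourth, set against B3LYP-D3(BJ)/def2-SVP, M06-2X/def2-TZVP//B3LYP-D3(BJ)/def2-SVP raises the barrier, counted from the separated molecules, by 4.9 kcal/mol, both in electronic energy in the gas phase. The barriers themselves come in the same order. For the level of the geometry the calculation gives a barrier in electronic energy above the separated molecules at B3LYP-D3(BJ)/def2-SVP in the gas phase that comes to 3.6 kcal/mol. The single point with the other basis set yields a barrier in electronic energy above the separated molecules at B3LYP-D3(BJ)/6-31G(d)//B3LYP-D3(BJ)/def2-SVP in the gas phase that comes to 2.1 kcal/mol. The next single point has a barrier in electronic energy above the separated molecules at PBE0-D3(BJ)/def2-SVP//B3LYP-D3(BJ)/def2-SVP in the gas phase that comes to 3.4 kcal/mol. Then there is a barrier in electronic energy above the separated molecules at ωB97X-D/def2-SVP//B3LYP-D3(BJ)/def2-SVP in the gas phase that comes to 5.7 kcal/mol. The series of levels closes with a barrier in electronic energy above the separated molecules at M06-2X/def2-TZVP//B3LYP-D3(BJ)/def2-SVP in the gas phase that comes to 8.5 kcal/mol.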